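Bonds to make and break in `COc1cccc([CH2:2][CH2:5][S@@:6](C)=[O:9])c1>>COc1cccc([CH:2]=[CH2:5])c1.C[S:6][OH:9]`: H2-O9 forms, H2-C2 and C5-S6 break, and C2-C5 rises to a double bond. As drawn, from left to right, this step is a sulfoxide syn elimination.

Notes on the reactant. It is a single neutral molecule: a benzene ring with two substituents, with one ring carbon between them. One substituent is a methoxy group, the other a two-carbon chain ending in sulfur. C2 is the chain carbon attached to the ring, and it carries two hydrogens, H2 being one of them. C5 is the next carbon along, a methylene bonded to C2 and S6. S6 is the sulfoxide sulfur. Besides C5 it bears a methyl group and O9, which is drawn doubly bonded to it. The drawing also specifies the configuration at S6. No formal charges are drawn on any atom.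

All the bonds that change lie in the chain and its sulfur group. The ring, the methoxy group and the methyl group on S6 take no part in the list of changes. O9 stays attached to S6 throughout, and it picks up a hydrogen from C2, the carbon one position beyond C5.

Two neutral molecules come out. In `[CH2:5]=[CH:2]c1cccc(OC)c1` the new feature is the terminal alkene on the ring: C2 keeps one hydrogen and C5 is a methylene end. In `C[S:6][OH:9]` S6 bears the methyl group and a single bond to O9, and O9 now bears the former H2. The drawing of this fragment marks no configuration at S6.

Counted from the reactant at its lowest located minimum: electronic energies, gas phase, geometries from B3LYP-D3(BJ)/def2-SVP throughout. +10.7 kcal/mol: by so much this step's barrier moves from B3LYP-D3(BJ)/def2-SVP, 25.0 kcal/mol, to ωB97M-V/def2-TZVP, 35.7 kcal/mol. The class's own record, 62 steps computed alike: a median move of +12.1 kcal/mol, eight of ten from +10.2 kcal/mol to +13.9 kcal/mol: this step lies inside that span. What to allow for on a next step of this class computed alike: 1.9 kcal/mol around the barrier at B3LYP-D3(BJ)/def2-SVP with the class's median added, as in eight of ten or more of these steps. For this step the sum is 37.1 kcal/mol and the barrier at ωB97M-V/def2-TZVP 35.7 kcal/mol: 1.4 kcal/mol apart, within the allowance; taken as it is, the barrier at B3LYP-D3(BJ)/def2-SVP misses that at ωB97M-V/def2-TZVP by 10.7 kcal/mol; this step is one of the 62 steps counted.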